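Let us begin with what the board shows. On the left we write `C[C:1](=[O:8])[CH:9]=[C:2]=[O:3]`: C1 carries a methyl group and O8, C9 joins it to C2, and C2 carries O3. On the right stands `COC[C:5](C)=[O:7]`, the ketone of the methoxymethyl member, where C5 carries O7, a methyl group and the methoxymethyl group. The isopropyl member swaps that group for an isopropyl group, in `CC(C)[C:5](C)=[O:7]`. The change sits on C5, an atom that gains a bond, and next to O7, which gains one as well.

The product we draw is `COC[C@:5]1(C)[O:7][C:2](=[O:3])[CH:9]=[C:1](C)[O:8]1`, with a six-membered ring. Two bonds form, O8-C5 and C2-O7. C5-O7 drops to a single bond, O8-C1 drops to a single bond, C9-C2 drops to a single bond, and C1-C9 rises to a double bond.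

From these structures the forecaster reasoned that the approach of O7 to C2 would set the barrier. It expected the isopropyl group to donate electron density and make O7 a better donor toward C2. It expected the ether oxygen of the methoxymethyl group to pull density away from the carbonyl and weaken O7. The forecaster judged that the branching beside C5 would cost less than that weakening. It concluded that the isopropyl ketone would have the lower barrier, and it guessed a figure for the gap.

Now the barriers. What follows is electronic energy at ωB97M-V/def2-TZVP on geometries from B3LYP-D3(BJ)/def2-SVP in the gas phase wherever nothing else is named, with each barrier counted from the separated molecules. The blind forecast that the isopropyl member would have the lower barrier holds: the barrier in electronic energy above the separated molecules at ωB97M-V/def2-TZVP//B3LYP-D3(BJ)/def2-SVP in the gas phase for the methoxymethyl member, 2.6 kcal/mol, is higher than that for the isopropyl member, 1.4 kcal/mol. On the size of the gap, the blind forecast of 1.5 kcal/mol for the gap by which the isopropyl member would lie below the other, both barriers taken in electronic energy above the separated molecules at ωB97M-V/def2-TZVP//B3LYP-D3(BJ)/def2-SVP in the gas phase, came out 0.3 kcal/mol too large, which counts as a hit. Set side by side, the barrier in electronic energy above the separated molecules at ωB97M-V/def2-TZVP//B3LYP-D3(BJ)/def2-SVP in the gas phase of the methoxymethyl member lies 1.2 kcal/mol above that of the isopropyl member.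

Let us turn to the two saddle points. The group stands on C5, and the bond we ask about here is O8-C5. By bond order is meant the Wiberg bond order in the IAO basis, at B3LYP-D3(BJ)/def2-SVP. The two members are about the same in the O8-C5 distance, the share of its change in bond order that O8-C5 has made and the share of its change in bond order that C2-O7 has made, all at the transition state.

Then we move to O7 and its new bond to C2. C2-O7 at the transition state of the isopropyl member, 2.02 Å, is longer than that bond at the transition state of the methoxymethyl member, 1.97 Å.

Next we put the two forming bonds beside each other inside one member at a time. O8-C5 at the transition state of the isopropyl member, 2.33 Å, is longer than C2-O7, 2.02 Å. O8-C5 at the transition state of the methoxymethyl member, 2.31 Å, is longer than C2-O7, 1.97 Å. As for the position along the path, the transition state is early in both members.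

We still have to see where the step ends. The reaction energy in electronic energy between the separate, relaxed molecules of the two sides at ωB97M-V/def2-TZVP//B3LYP-D3(BJ)/def2-SVP in the gas phase for the isopropyl member, -30.1 kcal/mol, and that for the methoxymethyl member, -29.1 kcal/mol, are about the same.

One further look at the barriers remains for us. The barrier in electronic energy above the separated molecules at B3LYP-D3(BJ)/def2-SVP in the gas phase for the isopropyl member, -4.3 kcal/mol, and that for the methoxymethyl member, -4.0 kcal/mol, are about the same.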